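In `CC(C)[C@@H:4](C)[C:6](=O)[N:9]=[N+:5]=[N-:1]`, C4 is a stereocentre that carries a hydrogen, a methyl group and an isopropyl group, and its fourth bond goes to the carbonyl carbon C6. Besides its oxygen, C6 bears the azide chain, which runs from N9 through N5 to the terminal N1, with a formal positive charge on N5 and a formal negative charge on N1. The products are the isocyanate `CC(C)[C@@H:4](C)[N:9]=[C:6]=O` and dinitrogen `[N:5]#[N:1]`. Comparing the two sides, C4-C6 breaks, N9-N5 breaks, and the new bond C4-N9 forms. C6-N9 rises to a double bond, and N5-N1 to a triple bond. So C4 moves from C6 to N9 in the same step that releases N5 and N1 as a separate molecule.

The saddle point of this step and the minima on both sides were optimised at B3LYP-D3(BJ)/def2-SVP in the gas phase, and each further level is a single point on those geometries. How high is the barrier, what is the reaction energy, and how far do these numbers differ from level to level?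

The level is B3LYP-D3(BJ)/def2-SVP in the gas phase and the energies are given in electronic energy, unless something else is named; a barrier is counted from the reactant at its lowest located minimum. For the migration of C4, the optimisation level gives a barrier in electronic energy above the reactant at its lowest located minimum at B3LYP-D3(BJ)/def2-SVP in the gas phase that comes to 33.7 kcal/mol. The overall change from azide to products comes out as a reaction energy of -45.9 kcal/mol in electronic energy between the separate, relaxed molecules of the two sides at B3LYP-D3(BJ)/def2-SVP in the gas phase.

The single points of the first further level come next. On the saddle point and the reactant they yield a barrier in electronic energy above the reactant at its lowest located minimum at M06-2X/def2-TZVP//B3LYP-D3(BJ)/def2-SVP in the gas phase that comes to 29.5 kcal/mol. Set against B3LYP-D3(BJ)/def2-SVP, M06-2X/def2-TZVP//B3LYP-D3(BJ)/def2-SVP lowers the barrier, counted from the reactant at its lowest located minimum, by 4.1 kcal/mol, both in electronic energy in the gas phase. The overall change now stands at a reaction energy of -54.3 kcal/mol in electronic energy between the separate, relaxed molecules of the two sides at M06-2X/def2-TZVP//B3LYP-D3(BJ)/def2-SVP in the gas phase.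

One further level remains. Its single points on the same structures yield a barrier in electronic energy above the reactant at its lowest located minimum at ωB97X-D/def2-SVP//B3LYP-D3(BJ)/def2-SVP in the gas phase that comes to 36.4 kcal/mol. Set against B3LYP-D3(BJ)/def2-SVP, ωB97X-D/def2-SVP//B3LYP-D3(BJ)/def2-SVP raises the barrier, counted from the reactant at its lowest located minimum, by 2.8 kcal/mol, both in electronic energy in the gas phase. For the overall change, the entry is a reaction energy of -48.2 kcal/mol in electronic energy between the separate, relaxed molecules of the two sides at ωB97X-D/def2-SVP//B3LYP-D3(BJ)/def2-SVP in the gas phase.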